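How high is the barrier for this shift on rhodium? Before any figure, take a look at the drawing, from the metal outward.

`[RhH2+:5]<-1<-2(<-[CH:3](=[CH2:1]1)Cc1c(c(F)cc(c1C)C1OC[C@@H](N=1)C(NO)=O)OC)(<-[P:4](C)(CC[P:2]2(C)C)C)<-[OH]C>>[RhH+:5]<-1([C@@H:3](Cc2c(C)c(cc(F)c2OC)C2OC[C@@H](N=2)C(NO)=O)[CH3:1])(<-[P:4](C)(C)CC[P:2]1(C)C)<-[OH]C`

What happens here is a hydride shift from a cationic rhodium dihydride to the end carbon of a bound alkene. That alkene joins C1, a terminal methylene carbon, to C3, and C3 carries a methylene link out to a six-membered aromatic ring. The source of the coordinates and energies is a neural network potential named OrbMol v2. On the aromatic ring, the link sits between a methoxy group and a methyl group, and a fluorine sits beside the methoxy. Beside the methyl is a five-membered ring holding one oxygen and one nitrogen, and its stereocentre, next to that nitrogen, carries a hydroxamic acid. The two drawings show these groups unchanged from start to end, and the action stays around the metal. At the start Rh5 bears bis(dimethylphosphino)ethane and methanol. P2 and P4 make a five-membered ring with Rh5, and a second hydrogen sits on Rh5 beside H5. C1-H5 forms, and Rh5-H5 and Rh5-C1 pass into an agostic contact. In the end drawing, C3 is a stereocentre bonded to Rh5, and C1 has become a methyl group on C3.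

The drawing leaves some questions open. Does the alkene have to turn before H5 can reach C1? The alkene starts lined up with the bond from Rh5 to H5, so no turn is in the barrier. Does Rh5 let go of H5 and C1 once the shift is over? At the end H5 and C1 are held by Rh5 in an agostic contact, which the drawing leaves out. Does a counterion belong in the model? The whole is a singly charged cation, taken without a counterion. What about other arrangements around Rh5? Forms with the ligands rearranged were not computed.

Now for the shape at the three points, starting with the metal and the travelling hydrogen. Rh5-H5 measures 1.63 Å at the saddle point, against 1.58 Å in the reactant form and 1.85 Å in the product form. Rh5-C1 runs from 2.26 Å through 2.24 Å in the transition state to 2.32 Å. The angle Rh5-H5-C1 moves from 69° through about 90° at the saddle to 97°. Next come the carbons of the former alkene. At the transition state C3-C1 is 1.42 Å; it is 1.37 Å in the reactant form and 1.50 Å in the product form. At the transition state Rh5-C3 is 2.15 Å, in the product form 2.06 Å. Then we go round the phosphorus atoms. In the reactant form Rh5-P2 is 2.35 Å, at the transition state 2.31 Å, in the product form 2.22 Å. Rh5-P4 is 2.26 Å in the reactant form, 2.31 Å at the saddle and 2.36 Å in the product form. The new bond comes last. C1-H5 is 1.19 Å in the product form. The saddle-point length of C1-H5 is left out, as the method fixes it less well.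

OrbMol v2 approximates ωB97M-V/def2-TZVPD, and a small network taught at that level on like steps corrected the electronic energies. With that in hand, back to the opening question. Gas-phase electronic energy is meant, counted from the first minimum. The shift takes a climb of 5.1 kcal/mol to the saddle point. One initial conformer lies behind the barrier. The end lies at -0.1 kcal/mol against the start, which counts as level. Electronic energies contain no zero-point energy, and a hydrogen moves in this step.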